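`Cl[c:5]1o[cH:4][cH:2][cH:6]1.CC(=O)OC[CH:3]=[O:7]>>CC(=O)OC[C@@H:3]1[C@H:4]2O[C@:5](Cl)([CH:6]=[CH:2]2)[O:7]1`

`Cl[c:5]1o[cH:4][cH:2][cH:6]1.COC(OC)[CH:3]=[O:7]>>COC(OC)[C@H:3]1[C@@H:4]2O[C@@:5](Cl)([CH:6]=[CH:2]2)[O:7]1`

Taken from left to right as drawn, each of the two reactions is a hetero-Diels-Alder reaction of a diene with a heterodienophile.

Both the acetoxymethyl member and the dimethoxymethyl member start from the same chlorofuran: chlorine on C5, the ring oxygen between C5 and C4, and C2 and C6 as the two remaining ring carbons. Its partner on the left-hand side is an aldehyde in each case, with C3 as the carbonyl carbon and O7 as the carbonyl oxygen. On the right-hand side of each reaction stands one molecule, a bridged bicycle with C4 and C5 as the bridgeheads, joined through the furan oxygen, through C2 and C6, and through C3 and O7. Two bonds are new there: C4-C3 forms, and C5-O7 forms. C3-O7 drops to a single bond. C4-C2 drops to a single bond. C6-C5 drops to a single bond. C2-C6 rises to a double bond. The one group that is changed stands on C3. In the acetoxymethyl member it is an acetoxymethyl group, bonded through its methylene carbon, with the ester oxygen on the next atom along. In the dimethoxymethyl member it is a dimethoxymethyl group, bonded through the carbon that carries both methoxy groups. On each side it sits directly on an atom whose bonds change: the aldehyde carbon on the left, the ring carbon bonded to C4 and O7 on the right.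

Both reaction energies are defined alike: the difference between the separate, relaxed molecules of the two sides, with the left-hand side subtracted; the four numbers rest on the structures optimised at B3LYP-D3(BJ)/def2-SVP; the reaction energies compared are electronic ones, for the gas phase; reaction energies are ranked with their signs, the more negative being the lower, and not ranked at 1.0 kcal/mol or less apart. Taken at B3LYP-D3(BJ)/def2-SVP, the reaction energy is 0.8 kcal/mol in the acetoxymethyl member's case and -0.3 kcal/mol in the dimethoxymethyl member's: a difference of 1.1 kcal/mol, and the dimethoxymethyl member lies lower. The acetoxymethyl member has a reaction energy of -3.4 kcal/mol at ωB97M-V/def2-TZVP, the dimethoxymethyl member one of -4.7 kcal/mol, so that the dimethoxymethyl member lies 1.3 kcal/mol lower. The dimethoxymethyl member's reaction energy less the acetoxymethyl member's equals the energy of an exchange on paper, in which the dimethoxymethyl member's reaction runs forwards and the acetoxymethyl member's backwards. The shifts from B3LYP-D3(BJ)/def2-SVP to ωB97M-V/def2-TZVP are -4.2 kcal/mol (the acetoxymethyl member) and -4.4 kcal/mol (the dimethoxymethyl member); that takes the difference from -1.1 kcal/mol to -1.3 kcal/mol: a change of 0.2 kcal/mol. The count for this class covers 1,499 pairs built from 1,358 reactions: the median shift of a reaction energy is 1.3 kcal/mol in size, the median change of a difference 0.5 kcal/mol; eight in ten differences change by 1.3 kcal/mol or less; for the 1,075 pairs that can be ranked at B3LYP-D3(BJ)/def2-SVP, the ranking at ωB97M-V/def2-TZVP is the same in 960, reversed in 2 and too close to call in 113; this pair was itself counted for the class. On a further pair from this class, take the difference as it stands at B3LYP-D3(BJ)/def2-SVP and use that value at ωB97M-V/def2-TZVP: eight pairs out of ten stay within 1.3 kcal/mol; the lower member stays the lower in 960 of 1,075 pairs that can be ranked; for a single reaction energy the median shift is 1.3 kcal/mol: at least twice a difference's 0.5 kcal/mol; agreement between the two settings is counted; the accuracy of either level is a separate matter. This pair: a change of 0.2 kcal/mol in the difference, within the 1.3 kcal/mol that covers eight pairs in ten; at B3LYP-D3(BJ)/def2-SVP as at ωB97M-V/def2-TZVP, the lower reaction energy belongs to the dimethoxymethyl member.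

How often such an estimate holds was counted on some computed cases of the class; for further cases it may hold less often.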